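`COC(=O)C[N+:9](=[CH2:4])[O-:3].COC(OC)[C:1]#[CH:8]`

Notes to self, for rereading. The ring to keep in mind has five atoms: C4, N9, O3, C8 and C1, in that order, with C1 joined back to C4. Three of them come from one partner and two from the other. The reaction as drawn: `COC(=O)C[N+:9](=[CH2:4])[O-:3].COC(OC)[C:1]#[CH:8]>>COC(=O)C[N:9]1[CH2:4][C:1](C(OC)OC)=[CH:8][O:3]1`. As drawn, from left to right, this step is a 1,3-dipolar cycloaddition of a nitrone to an alkyne.

Taking the partners apart. In `[CH2:4]=[N+:9]([O-:3])CC(=O)OC`, N9 carries the formal plus charge and O3 the formal minus charge. N9 is double-bonded to C4, a methylene end, and singly bonded to O3. Its third substituent is a methylene carrying the methyl ester group, and that chain stays outside the ring. In `[CH:8]#[C:1]C(OC)OC`, C1 and C8 share the triple bond. C8 is the terminal carbon and holds a hydrogen. C1 holds a carbon bearing two methoxy groups, and that group stays on C1 in the ring.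

Now the other side, `COC(=O)C[N:9]1[CH2:4][C:1](C(OC)OC)=[CH:8][O:3]1`. The formal charges are gone from the drawing and the five-membered ring is closed. Two bonds form: C4-C1 and O3-C8. As drawn, C4-N9 drops to a single bond and C1-C8 drops to a double bond. N9 and O3 remain neighbours in the ring. Note the pairing: the methylene end C4 goes to the substituted alkyne carbon C1, and O3 goes to the terminal carbon C8.

Conventions for everything below: unless something else is named, an energy here is an electronic energy at B3LYP-D3(BJ)/def2-SVP in the gas phase and a barrier is counted from the complex of the two partners. Likewise, by bond order is meant the Wiberg bond order in the IAO basis.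

The atom pairs to look at are C4 with C1 and O3 with C8. 26% into the stretch of the path in which the bonds change, the electronic energy at B3LYP-D3(BJ)/def2-SVP in the gas phase stands at 11.1 kcal/mol above the complex of the two partners; C4-C1 is 2.41 Å long (bond order 0.16), O3-C8 is 2.29 Å long (0.17).

Where does the transition state lie? The transition state comes at 41% of the stretch of the path in which the bonds change. How high is it? The calculation gives a barrier of 13.1 kcal/mol in electronic energy above the complex of the two partners at B3LYP-D3(BJ)/def2-SVP in the gas phase. Next to that stands a barrier of 15.7 kcal/mol in electronic energy above the complex of the two partners at ωB97M-V/def2-TZVP//B3LYP-D3(BJ)/def2-SVP in the gas phase. How far have the two forming bonds moved there? At the transition state the two forming bonds stand, on average, at 30% of their change in bond order; under 40% counts as early and over 60% as late, so it is early; the per cent of the stretch measures something else, the place on the way. The path has a single stage.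

Look again at C4-C1 and O3-C8. 100% into the stretch of the path in which the bonds change, the electronic energy at B3LYP-D3(BJ)/def2-SVP in the gas phase stands at 35.6 kcal/mol below the complex of the two partners; C4-C1 is 1.56 Å long (bond order 0.96), O3-C8 is 1.45 Å long (0.99).

At 100% of that stretch the path is not yet at its end: the energy there lies 12.2 kcal/mol above the minimum at the product end of the path. The calculation assigns the step a reaction energy that comes to -47.8 kcal/mol in electronic energy between the minima at the two ends of the path at B3LYP-D3(BJ)/def2-SVP in the gas phase.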